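How much does it cost a ring carbon to swap its bond to a carbonyl carbon for a bond to nitrogen as bromide departs?

The step as drawn runs `Fc1ccc([C:3]2([C:2](=[O:1])[N-:5][Br:4])CCC2)cc1>>Fc1ccc([C:3]2([N:5]=[C:2]=[O:1])CCC2)cc1.[Br-:4]`.

As drawn, from left to right, this step is a Hofmann rearrangement of an N-haloamide anion to an isocyanate and a halide ion.

What does the anion carry, and on which atoms? The drawn reactant holds a four-membered carbon ring and a fluorophenyl group. Both stand on C3, and C3 also carries the carbonyl carbon C2. The formal negative charge sits on N5, which is joined to C2 and to Br4.

Which bonds have to change? C3-N5 forms; C3-C2 and N5-Br4 break. C2-N5 rises to a double bond. Is this a single event, or does an intermediate stand between the two ends? The path has a single stage.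

How long are these three bonds at the crossing point? The saddle point, with a single imaginary frequency of 421i cm-1, has C3-N5 at 2.22 Å and C3-C2 at 1.81 Å and N5-Br4 at 2.51 Å at the transition state. The two breaking bonds start from a C3-C2 distance of 1.56 Å at the reactant end of the path and an N5-Br4 distance of 1.96 Å. The new bond settles at a C3-N5 distance of 1.46 Å at the product end of the path.

How far has each bond come? By bond order is meant the Wiberg bond order in the IAO basis, by charge the IAO charge, at B3LYP-D3(BJ)/ma-def2-SVP (with p functions on hydrogen). C3-N5 stands at 19% of its change in bond order at the transition state, C3-C2 stands at 43% of its change in bond order and N5-Br4 stands at 61% of its change in bond order. As for the sequence, along the path C3-N5 lags behind N5-Br4, and along the path C3-N5 lags behind C3-C2. Where between the two ends does the structure lie? The saddle point is central, and on average the three forming and breaking bonds stand at 41% of their change in bond order at the transition state.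

Which atom takes up the electrons as N5-Br4 stretches? Br4 carries a charge of -0.11 e on Br4 at the reactant end of the path, then a charge of -0.66 e on Br4 at the transition state. N5 carries a charge of -0.57 e on N5 at the reactant end of the path, then a charge of -0.38 e on N5 at the transition state.

How high, then, is the pass? The setting, unless another is named: free energy (harmonic, 1 atm), ωB97M-V/def2-TZVP//B3LYP-D3(BJ)/ma-def2-SVP (with p functions on hydrogen), a conductor-like polarizable continuum model of water, with a barrier measured from the minimum at the reactant end of the path; the geometries were optimised in that medium too. The calculation gives a barrier of 17.0 kcal/mol at ωB97M-V/def2-TZVP//B3LYP-D3(BJ)/ma-def2-SVP (with p functions on hydrogen) in a conductor-like polarizable continuum model of water, in free energy (harmonic, 1 atm), above the minimum at the reactant end of the path.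

Where does the step end? It closes with a reaction energy of -43.9 kcal/mol at ωB97M-V/def2-TZVP//B3LYP-D3(BJ)/ma-def2-SVP (with p functions on hydrogen) in a conductor-like polarizable continuum model of water, in free energy (harmonic, 1 atm), between the minima at the two ends of the path.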